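Which bonds have to be made and broken in `CCC(=O)/[C:2]([CH:4]=[CH2:6])=[CH:8]/[C:7](C)=[C:9]=O>>CCC(=O)[C:2]1=[CH:4][CH2:6][C:9](=O)[C:7](C)=[CH:8]1`? The step drawn here, read from left to right, is a six-electron ring closure of a dienylketene to a cyclohexa-2,4-dienone. One bond has to be made, C9-C6, and no bond between two atoms is broken outright. The reactant is an open chain of six carbons, running C6, C4, C2, C8, C7, C9, with three carbon-carbon double bonds: C4-C6, C8-C2 and C9-C7. C9 is the ketene carbon and carries the oxygen; C6 is the methylene end of the vinyl group on C2. The new bond joins these two ends of the chain, and the product is a six-membered ring. C9-C7 drops to a single bond, and C7-C8 rises to a double bond. C8-C2 drops to a single bond, and C2-C4 rises to a double bond. C4-C6 drops to a single bond, and C6 is a ring methylene beside C9, now a ketone carbon. Along the chain, C2 bears a propanoyl group, C7 bears a methyl group, and C4 and C8 each bear one hydrogen. Every barrier here is an electronic energy at B3LYP-D3(BJ)/def2-SVP; as its zero a barrier has the minimum at the reactant end of the path; nothing was optimised in a solvent model: the gas-phase geometries are kept, and the energy in such a model is computed on them as they are. This step's barrier is 5.5 kcal/mol in the gas phase and 5.3 kcal/mol in a conductor-like polarizable continuum model of toluene, a shift of -0.2 kcal/mol with the change of medium. In the class as counted, 67 steps, a median shift of -0.2 kcal/mol is found, and a span of -0.3 kcal/mol to -0.1 kcal/mol for eight of ten; this step belongs to those counted and lies within that span. Should a further step of the class come up, the barrier in the conductor-like model of toluene is estimated as the one in the gas phase less 0.2 kcal/mol, plus or minus 0.1 kcal/mol, the span's greatest distance from the median; the margin is on the shift alone, not on how true the continuum model is. For the step at hand, 5.5 kcal/mol less 0.2 kcal/mol gives 5.3 kcal/mol, the very value computed in the conductor-like model of toluene, to the tenth; without the 0.2 kcal/mol of the rule the gap is 0.2 kcal/mol.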